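`Cl[C:6](/[CH:3]=[CH:8]/COC[CH:4]=[CH2:9])=[CH2:2]`

Study notes on a chlorodiene with an ether tether. Chlorine sits on C6, and C6 also carries the methylene end C2. C3 links C6 to C8, and C8 carries the chain of a methylene, the ether oxygen and a second methylene, which ends at C4. C4 and C9 make up the terminal alkene, with C9 as its methylene end. So the run C2, C6, C3, C8 holds the two conjugated double bonds, and the chain ties one end of that run to the alkene.

With atom labels, the step is `Cl[C:6](/[CH:3]=[CH:8]/COC[CH:4]=[CH2:9])=[CH2:2]>>Cl[C:6]1=[CH:3][C@H:8]2COC[C@H:4]2[CH2:9][CH2:2]1`.

As drawn, from left to right, this step is an intramolecular Diels-Alder reaction.

Two bonds form: C8-C4 and C2-C9. C3-C6 rises to a double bond. C8-C3 drops to a single bond, C6-C2 drops to a single bond, and C4-C9 drops to a single bond. The product `ClC1=C[C@H]2COC[C@H]2CC1` has a ring of six carbons fused to a five-membered ring that holds the ether oxygen.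

How high should the climb be? The forecaster reasoned that neither partner carried an activating group. It thought the chlorine on C6 would disturb the frontier orbitals only modestly. The forecaster expected the extended diene to need a twist first. The forecaster argued that the short tether would pinch the forming ring. The barrier was expected to resemble that of a bare diene with a bare alkene, plus a little for the tether.

And the energy of the whole step? The forecaster reasoned that trading two pi bonds for two sigma bonds should be strongly downhill. It expected the cis-fused framework and some eclipsing in the ether ring to trim that gain.

Now to the calculation, whose saddle point has a cis ring fusion. One number called the barrier needs its terms fixed first: unless something else is named, barriers are counted from the reactant at its lowest located minimum and given in electronic energy, in the gas phase, at ωB97M-V/def2-TZVP//B3LYP-D3(BJ)/def2-SVP. On those terms the calculation arrives at a barrier that comes to 25.9 kcal/mol above the reactant at its lowest located minimum, in electronic energy at ωB97M-V/def2-TZVP//B3LYP-D3(BJ)/def2-SVP in the gas phase.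

The blind forecast of 27.0 kcal/mol for the barrier in electronic energy above the reactant at its lowest located minimum at ωB97M-V/def2-TZVP//B3LYP-D3(BJ)/def2-SVP in the gas phase was 1.1 kcal/mol too high, which counts as a hit.

Next, the level of theory. Level after level on the same structures (the saddle point and the minima on both sides, from B3LYP-D3(BJ)/def2-SVP), the barrier in electronic energy above the reactant at its lowest located minimum in the gas phase reads 21.8 kcal/mol at B3LYP-D3(BJ)/def2-SVP, 24.4 kcal/mol at M06-2X/6-311+G(d,p), 22.9 kcal/mol at M06-2X/6-31G(d) and 25.9 kcal/mol at ωB97M-V/def2-TZVP. Picking out one pair, in electronic energy in the gas phase, the change from B3LYP-D3(BJ)/def2-SVP to M06-2X/6-311+G(d,p)//B3LYP-D3(BJ)/def2-SVP raises the barrier, counted from the reactant at its lowest located minimum, by 2.6 kcal/mol.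

The continuum models come last. The barrier, counted from the reactant at its lowest located minimum, moves by 0.2 kcal/mol on the way from the gas phase into a conductor-like polarizable continuum model of toluene, at B3LYP-D3(BJ)/def2-SVP, in electronic energy: the two values count as about the same. With the other model of that solvent, the barrier, counted from the reactant at its lowest located minimum, moves by 0.4 kcal/mol on the way from the gas phase into the SMD (solvation model based on density) continuum model of toluene, at B3LYP-D3(BJ)/def2-SVP, in electronic energy: the two values count as about the same. Turning to a second solvent, the barrier, counted from the reactant at its lowest located minimum, moves by 0.3 kcal/mol on the way from the gas phase into a conductor-like polarizable continuum model of acetonitrile, at B3LYP-D3(BJ)/def2-SVP, in electronic energy: the two values count as about the same. With its other model, the barrier, counted from the reactant at its lowest located minimum, moves by 0.6 kcal/mol on the way from the gas phase into the SMD (solvation model based on density) continuum model of acetonitrile, at B3LYP-D3(BJ)/def2-SVP, in electronic energy: the two values count as about the same.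

Last, where the step leads. The path ends at a reaction energy of -44.6 kcal/mol between the minima at the two ends of the path, in electronic energy at ωB97M-V/def2-TZVP//B3LYP-D3(BJ)/def2-SVP in the gas phase. The geometry's own level gives a reaction energy of -42.0 kcal/mol between the minima at the two ends of the path, in electronic energy at B3LYP-D3(BJ)/def2-SVP in the gas phase. The step also has a reaction energy of -41.1 kcal/mol between the reactant and the product, each at its lowest located minimum, in electronic energy at ωB97M-V/def2-TZVP//B3LYP-D3(BJ)/def2-SVP in the gas phase.

The blind forecast of -37.0 kcal/mol for the reaction energy in electronic energy between the reactant and the product, each at its lowest located minimum at ωB97M-V/def2-TZVP//B3LYP-D3(BJ)/def2-SVP in the gas phase was 4.1 kcal/mol too high.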